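`C[Si](C)(C)[C:2]1=[C:6](C)[CH2:3][C:8](=[O:9])[CH2:4]1>>C[Si](C)(C)[C:2]([C:6](C)=[CH2:3])=[CH2:4].[C-:8]#[O+:9]`

`C[C:6]1=[C:2](c2ncco2)[CH2:4][C:8](=[O:9])[CH2:3]1>>C[C:6]([C:2](c1ncco1)=[CH2:4])=[CH2:3].[C-:8]#[O+:9]`

One class holds both reactions shown: taken from left to right as drawn, either one is a cheletropic loss of carbon monoxide from a cyclic ketone to a diene.

The two structures differ in one place, the group on C2: a trimethylsilyl group in the trimethylsilyl member, an oxazol-2-yl group in the oxazol-2-yl member. On the left-hand side of each reaction stands one molecule, a five-membered cyclic ketone with a double bond in the ring. In that ring, C2 and C6 share the double bond, C3 is bonded to C6 and C4 to C2, and the carbonyl carbon C8, which bears O9, links C3 and C4. On the right-hand side stand two molecules: an open-chain diene and carbon monoxide, made up of C8 and O9. Gone on the right-hand side are C4-C8 and C3-C8. C4-C2 and C6-C3 each rise to a double bond, and C2-C6 drops to a single bond. C8-O9, drawn double in the ketone, is drawn triple in carbon monoxide. On the left-hand side the changed group sits on C2, an atom whose bonds to C4 and C6 change, and next to C4, one of the two atoms that part from C8. On the right-hand side it sits on the same atom, an inner carbon of the diene, between the double bond C4-C2 and the single bond C2-C6.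

Both reaction energies are defined alike: the difference between the separate, relaxed molecules of the two sides, with the left-hand side subtracted; the four reaction energies are electronic energies, computed at B3LYP-D3(BJ)/def2-SVP; a difference of 1.0 kcal/mol or less is too close to call; above that, the lower reaction energy is the more negative or less positive one; structures are not part of the comparison: reactants and products are the gas-phase ones in both media. In the gas phase the reaction energy of the trimethylsilyl member is 33.7 kcal/mol and that of the oxazol-2-yl member 35.8 kcal/mol; the two differ by 2.1 kcal/mol, with the trimethylsilyl member the lower. For the reaction energy in a conductor-like polarizable continuum model of toluene the calculation returns 35.1 kcal/mol for the trimethylsilyl member and 37.2 kcal/mol for the oxazol-2-yl member; the difference comes to 2.1 kcal/mol, and the lower value belongs to the trimethylsilyl member. The oxazol-2-yl member's reaction energy less the trimethylsilyl member's equals the energy of an exchange on paper, in which the oxazol-2-yl member's reaction runs forwards and the trimethylsilyl member's backwards. On going from the gas phase to the conductor-like model of toluene the reaction energy of the trimethylsilyl member shifts by +1.4 kcal/mol, the one of the oxazol-2-yl member by +1.4 kcal/mol: the difference stays at +2.1 kcal/mol, the same to the tenth. For this class the count runs over 320 pairs, which draw on 264 reactions: signs aside, the median is 1.3 kcal/mol for a reaction energy's shift and 0.2 kcal/mol for a difference's change, and 0.4 kcal/mol bounds the change in eight pairs out of ten; a lower member is named in the gas phase in 192 pairs; in the conductor-like model of toluene that member stays lower in 178, gives way in none, and the call is too close in 14; this pair is part of that count. Given a further pair from this class, the difference in the gas phase serves as the estimate in the conductor-like model of toluene, to within 0.4 kcal/mol eight times out of ten; of the 192 ranked pairs the ranking survives in 178; for a single reaction energy the median shift is 1.3 kcal/mol, two times the difference's 0.2 kcal/mol or more; what is measured is the change of medium, not the error of the continuum model. The rule holds exactly here: the difference is the same to the tenth at both settings; the ranking is the same both times: the trimethylsilyl member lies lower in the gas phase and in the conductor-like model of toluene.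

How often such an estimate holds was counted on some computed cases of the class; for further cases it may hold less often.

B3LYP-D3(BJ)/def2-SVP puts the gas-phase reaction energies too high: on the same geometries ωB97M-V/def2-TZVP gives +27.7 kcal/mol for the trimethylsilyl member and +29.1 kcal/mol for the oxazol-2-yl member.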